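Look at the drawing with me: `CN(N)/[C:3](C)=[CH:2]\[NH2:4]>>CN(N)[CH:3](C)[C-:2]=[NH2+:4]`. What sits on the reacting atoms? C2 carries the hydrogen H2 and the amino nitrogen N4. Its neighbour C3 carries a methyl group and a nitrogen that bears a methyl group and an amino group of its own. C2 and C3 are drawn with a double bond between them. On the product side the former H2 stands on C3, which is now saturated. C2 is drawn with a negative formal charge and N4 with a positive one. You can list the changes yourself: C2-H2 breaks, C3-H2 forms, C3-C2 drops to a single bond, and N4-C2 rises to a double bond. The three atoms C2, C3 and H2 make up the ring of the transition state.

What would you say of this step with nothing but the drawing? A forecaster who saw only the structures tried just that. The forecaster reasoned that a hydrogen crossing between two neighbouring carbons must pass through a bridged arrangement with weak bonding at both ends. It reasoned that the charge-separated product should lie high above the reactant, so the barrier should be very costly. The forecaster argued that such a product would push the transition state late. It thought that the old bond to hydrogen would have to stretch before the new one counts, so breaking would come before forming. It expected a single passage over one saddle.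

Now walk the path from the reactant end. Two conventions come before any number. For the energies, the level is B3LYP-D3(BJ)/def2-SVP in the gas phase and the energies are given in electronic energy, unless something else is named; a barrier is counted from the minimum at the reactant end of the path. For the bonds, by bond order is meant the Wiberg bond order in the IAO basis.

Where does H2 stand at the start of the stretch? The calculation gives a plain answer: at 1% of the stretch of the path in which the bonds change the electronic energy at B3LYP-D3(BJ)/def2-SVP in the gas phase is 32.9 kcal/mol above the minimum at the reactant end of the path, with C3-H2 at 1.82 Å (bond order 0.04), C2-H2 at 1.13 Å (0.89).

How many stages does the path have from here? On the shape of the path: the blind forecast that the path would run in one stage holds: the path runs in one stage.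

Where along it is the top? On the position: the forecast that the transition state would be late does not hold: judged by how far the bond changes have come, the transition state is central.

How high is that top? For the path itself the calculation gives a 59.2 kcal/mol barrier in electronic energy above the minimum at the reactant end of the path at B3LYP-D3(BJ)/def2-SVP in the gas phase. On the same geometries the second method gives a 57.4 kcal/mol barrier in electronic energy above the minimum at the reactant end of the path at ωB97M-V/def2-TZVP//B3LYP-D3(BJ)/def2-SVP in the gas phase. On the height: the blind forecast of 68.0 kcal/mol for the barrier in electronic energy above the minimum at the reactant end of the path at B3LYP-D3(BJ)/def2-SVP in the gas phase came out 8.8 kcal/mol too high.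

Now go past the saddle and look again at the two distances from H2 to its carbons. On the product side of the path, at 76% of the stretch of the path in which the bonds change the electronic energy at B3LYP-D3(BJ)/def2-SVP in the gas phase is 50.2 kcal/mol above the minimum at the reactant end of the path, with C3-H2 at 1.16 Å (bond order 0.74), C2-H2 at 1.59 Å (0.15).

One question is left for you: which of the two bonds to H2 moves ahead of the other? On the sequence: the blind forecast that C2-H2 would change before C3-H2 along the path stays open: the calculation does not settle it.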